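`C[C:4]1(C)[CH:5]=[CH:1][CH:9]=[CH:8][S:3]1>>C[C:4](C)=[CH:5]/[CH:1]=[CH:9]\[CH:8]=[S:3]`

`C[C:4]1(C)[S:3][CH:8]=[CH:9][CH:1]=[C:5]1c1ccccc1>>C[C:4](C)=[C:5](c1ccccc1)/[CH:1]=[CH:9]\[CH:8]=[S:3]`

The pair shown is made of two reactions of a single class: from left to right as drawn, a six-electron ring opening of a 2H-thiopyran, in which the bond from sulfur to the saturated ring carbon breaks, to an open-chain thiocarbonyl compound with a cis middle double bond each time.

The single change between the two structures is the group on C5: a hydrogen atom in the hydrogen member, a phenyl group in the phenyl member. On the left-hand side each member is a six-membered ring of one sulfur atom and five carbon atoms. In that ring S3 is bonded to C8 and to C4, the saturated carbon, which carries two methyl groups. On the right-hand side the ring is gone and an open chain stands in its place, with S3 at one end as the sulfur of a thiocarbonyl group and C4 at the other. In both members S3-C4 breaks. S3-C8, C4-C5 and C1-C9 each rise to a double bond, and C5-C1 and C9-C8 each drop to a single bond. The group on C5 sits on an atom whose bonds change, on each side. On the left-hand side C5 is the ring neighbour of C4, the carbon that loses sulfur. On the right-hand side C5 carries its group on the C4-C5 double bond, and C1 is its other neighbour in the chain.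

The same structures, optimised at B3LYP-D3(BJ)/def2-SVP, are used for both kinds of energy, and the harmonic frequencies come from that level; either member's reaction energy is a difference between the reactant and the product, each at its lowest located minimum: right-hand side less left-hand side; two reaction energies within 1.0 kcal/mol of each other are too close to call; otherwise the more negative one is named as the lower; the reaction energies compared come from the single level B3LYP-D3(BJ)/def2-SVP, for the gas phase; the conditions behind a free energy are an ideal gas at 1 atm for each molecule, and 298.15 K.

In electronic energy the hydrogen member shows a reaction energy of 10.9 kcal/mol, the phenyl member one of 15.5 kcal/mol: the hydrogen member is lower in reaction energy by 4.6 kcal/mol.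

Taken in free energy, the reaction energy is 7.8 kcal/mol in the hydrogen member's case and 12.7 kcal/mol in the phenyl member's: the hydrogen member is lower in reaction energy by 4.9 kcal/mol.

On paper, the phenyl member's reaction forwards and the hydrogen member's backwards add up to an exchange, whose energy is the phenyl member's reaction energy less the hydrogen member's.

The shifts from electronic energy to free energy are -3.1 kcal/mol (the hydrogen member) and -2.8 kcal/mol (the phenyl member); the difference reads +4.6 kcal/mol in electronic energy and +4.9 kcal/mol in free energy and so changes by 0.3 kcal/mol.

From 205 reactions of this class 222 pairs were formed and counted: one reaction energy shifts by 2.8 kcal/mol and a pair's difference by 0.3 kcal/mol (median sizes); in eight pairs out of ten the difference changes by 0.6 kcal/mol at most; 181 pairs can be ranked in electronic energy, and in free energy the ranking is unchanged in 171, reversed in none and lost, as too close, in 10; this pair was itself counted.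

Given a further pair from this class, take the difference as it stands in electronic energy and use that value in free energy: eight pairs out of ten stay within 0.6 kcal/mol; the lower member stays the lower in 171 of 181 pairs that can be ranked; one reaction energy alone shifts by 2.8 kcal/mol in the median, at least double the 0.3 kcal/mol of a difference; whether the harmonic treatment is right in itself, these counts do not say.

Held against that rule, this pair's difference changes by 0.3 kcal/mol, within the rule's 0.6 kcal/mol; and the hydrogen member keeps the lower reaction energy from electronic energy to free energy.

How often such an estimate holds was counted on some computed cases of the class; for further cases it may hold less often.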